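Which groups sit on the reacting atoms in `CC(=O)c1ccc([C@@H:2]2[CH:1]=[CH:4][CH2:5][S:8]2(=O)=O)cc1>>CC(=O)c1ccc(/[CH:2]=[CH:1]/[CH:4]=[CH2:5])cc1.O=[S:8]=O`? C2 carries one hydrogen and an aryl ring that bears an acetyl group para to C2. It is the one stereocentre of the reactant, and it is bonded to S8 and to C1. C5, on the other side of sulfur, is a methylene carbon with two hydrogens, bonded to S8 and to C4. C1 and C4 carry one hydrogen each and share the double bond of the ring. S8 carries two oxygens, each drawn with a double bond.

What ring do these atoms make? C2, C1, C4, C5 and S8 close a ring of five atoms as drawn, with sulfur as its one heteroatom. The two carbons on sulfur differ: C2 bears the aryl group, and C5 bears hydrogens alone.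

Which bonds must change to reach the products? Sulfur leaves with both its oxygens as sulfur dioxide, so C2-S8 breaks and C5-S8 breaks in the same step. Two bonds break, and no bond forms between atoms that were apart. The four carbons left behind make an open chain: C2, C1, C4, C5. C2-C1 rises to a double bond, C4-C5 rises to a double bond, and C1-C4 drops to a single bond.

What does the organic product look like at its two ends? The chain is a diene with the aryl group on C2 and a methylene end at C5. The stereocentre at C2 is gone, and the product is drawn with the aryl group and C4 trans across C2-C1. None of the bonds of the acetyl group or the aryl ring changes as drawn.

How high is the saddle point of this step?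

Each number in a solvent rests on single points at the gas-phase geometries, in electronic energy at B3LYP-D3(BJ)/def2-SVP, and is set against the gas phase; the barrier is counted from the minimum at the reactant end of the path; up to 0.5 kcal/mol counts as about the same. The calculation finds a barrier of 15.6 kcal/mol in the gas phase.

In acetonitrile the conductor-like model raises the barrier by 1.1 kcal/mol and SMD raises it by 0.8 kcal/mol. In toluene the conductor-like model raises the barrier by 0.6 kcal/mol and SMD raises it by 0.2 kcal/mol: the second counts as about the same as in the gas phase. Acetonitrile and toluene leave the barrier about where the other does, 0.5 kcal/mol apart, both in the conductor-like model.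

Charges are IAO charges. The labelled atoms are the ring atoms C2, C1, C4, C5 and S8 as drawn; at them C2-S8 and C5-S8 break, C2-C1 and C4-C5 each rise to a double bond, and C1-C4 drops to a single bond. The labelled atoms bear 0.59 e less charge, whatever its sign, at the transition state than at the reactant end of the path. In every 100 steps computed alike whose labelled atoms bear over 0.10 e less charge, signs aside, at the transition state, acetonitrile in the conductor-like model lowers the barrier in 31, raises it in 32 and leaves it about the same in 37: this step belongs to the 32 with the higher barrier; in SMD acetonitrile raises this step's barrier. B3LYP-D3(BJ)/def2-SVP puts this step's gas-phase barrier too low: on the same geometries ωB97M-V/def2-TZVP gives 29.4 kcal/mol.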